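`O=C[C:8]([CH:9]=[CH2:1])=[CH2:5].C[C:7](c1ccco1)=[S:6]`

Which bonds have to be made and broken at C5, C7, C1 and S6 in `O=C[C:8]([CH:9]=[CH2:1])=[CH2:5].C[C:7](c1ccco1)=[S:6]>>C[C@:7]1(c2ccco2)[CH2:5][C:8](C=O)=[CH:9][CH2:1][S:6]1`?

The step drawn here, read from left to right, is a hetero-Diels-Alder reaction of a diene with a thiocarbonyl compound. C5-C7 forms between two carbon atoms, and C1-S6 forms between a carbon atom and sulfur. No pair of atoms bonded on the left is left unbonded on the right, so the breaking you ask about is the loss of double bonds. C7-S6 drops to a single bond. C5-C8 drops to a single bond, and C9-C1 drops to a single bond as well, while C8-C9 rises to a double bond.

Now the molecules. The left side holds two of them. One is an aldehyde whose diene runs from C5 through C8 and C9 to C1, with C5 and C1 as its two methylene ends; the formyl group stands on C8, an inner carbon of that diene. The other is a thioketone, and its C7 carries a methyl group and a furan ring, attached through the ring carbon next to the ring oxygen. The right side holds one molecule, a six-membered ring containing one sulfur atom, whose ring atoms run S6, C7, C5, C8, C9, C1. C7 is drawn there as a stereocentre with one configuration.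

The level is B3LYP-D3(BJ)/def2-SVP in the gas phase, for geometries and harmonic frequencies too; both reaction energies are differences between the separate, relaxed molecules of the two sides, product side less reactant side; the class is one in which two molecules become one. The correction of this step is +3.8 kcal/mol: its reaction energy is -36.3 kcal/mol in electronic energy and -32.5 kcal/mol with zero-point energy. The correction is a change in zero-point energy, the energy that every vibration keeps even at absolute zero: two molecules end as one, so free motion has turned into further vibrations, and the product side holds more zero-point energy. Over all 30,156 computed steps in which two molecules become one, whatever their class, none larger than 28 non-hydrogen atoms, the corrections centre on a median of +4.5 kcal/mol, with four in five between +3.4 kcal/mol and +5.6 kcal/mol; a step of an unknown class can go by the rule by the count of molecules: add 4.5 kcal/mol to its electronic reaction energy, with a margin of 1.1 kcal/mol. That margin comes from the classes counted, most of them cycloadditions, and holds less often outside them. In this one class 160 steps are counted: median correction +3.9 kcal/mol, four fifths of them between +3.1 kcal/mol and +4.7 kcal/mol; this step's own correction lies inside that range. With the class known, add 3.9 kcal/mol to a further step's electronic reaction energy to get the one with zero-point energy, with a margin of 0.8 kcal/mol, and at least four in five of the counted corrections lie that near the median; the margins told here describe the correction's spread, not the reaction energy's accuracy. On this step, by the count of molecules alone, -36.3 kcal/mol plus 4.5 kcal/mol gives -31.8 kcal/mol, which lies 0.7 kcal/mol from the computed -32.5 kcal/mol: inside the count's margin of 1.1 kcal/mol. Worked with the class's median, -36.3 kcal/mol plus 3.9 kcal/mol comes to -32.4 kcal/mol, which lies 0.1 kcal/mol from the computed -32.5 kcal/mol, inside the class's margin of 0.8 kcal/mol; the nearer estimate is the class's.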